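In `[CH:8]#[N+:3][S-:7].C[C:2](C)=[CH:1]c1c(F)c(F)c(F)c(F)c1F>>C[C:2]1(C)[S:7][N:3]=[CH:8][C@@H:1]1c1c(F)c(F)c(F)c(F)c1F`, two new bonds form, C8-C1 and S7-C2, and they link the two molecules at both ends of the three-atom chain; C8-N3 drops to a double bond, C1-C2 drops to a single bond, and no pair of bonded atoms comes apart. The first molecule is that open chain of carbon, nitrogen and sulfur. C8 carries one hydrogen as its only substituent and a triple bond to N3, N3 carries the formal positive charge, and S7, at the other end, carries the formal negative charge and no substituent. The second molecule is an alkene with its double bond between C1 and C2. Two methyl groups stand on C2, the atom that meets S7. One hydrogen and a pentafluorophenyl ring stand on C1, the atom that meets C8, and that aryl ring holds a fluorine on each of its five carbons other than the one attached to the alkene. The product contains one new ring of five atoms, with sulfur and nitrogen as neighbours in it. In that ring, C1 is drawn as a stereocentre of defined configuration, and the formal charges on N3 and S7 are gone.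

We have computed 41 reactions of this reaction's class ourselves and counted them into a card (the numbers of one class's reactions, counted together); as drawn, each of them is a 1,3-dipolar cycloaddition of a nitrile sulfide to an alkene; they all pair a nitrile sulfide with a trisubstituted alkene; their size: 13 to 18 non-hydrogen atoms in all. The level is ωB97M-V/def2-TZVP//B3LYP-D3(BJ)/def2-SVP in the gas phase, the energies are electronic, and a barrier counts from the separated molecules. On the card the middle eight tenths of the barriers run from 6.9 kcal/mol to 12.0 kcal/mol, around a median of 9.8 kcal/mol. The card checks itself: one member is left out and estimated by the median of the rest, and so each in turn; the mean miss is 1.8 kcal/mol, and for 49% of the members the estimate comes within two kcal/mol. The card's estimate for this reaction, made without it, comes to 9.6 kcal/mol. For this reaction the calculation gives a barrier of 11.6 kcal/mol. This barrier lies inside the span in which eight of ten of the card's barriers lie. By 2.0 kcal/mol the estimate is too low: a miss about as large as the card's mean error, 1.8 kcal/mol. At the saddle point, for C8-C1 the card's middle eight tenths run from 2.19 Å to 2.26 Å, the card's estimate is 2.21 Å, the calculated length 2.23 Å; for S7-C2 the card's middle eight tenths run from 2.79 Å to 3.00 Å, the card's estimate is 2.87 Å, the calculated length 2.83 Å.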